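In `COC(=O)[C:6]#[N+:3][N-:1]C.C[C@H](CC#N)[CH:7]=[O:4]>>COC(=O)[C:6]1=[N:3][N:1](C)[C@@H:7]([C@H](C)CC#N)[O:4]1`, two bonds have to be made, C6-O4 and N1-C7. None has to be broken outright: O4-C7 drops to a single bond, and C6-N3, drawn triple on the left, is drawn double on the right. As drawn, from left to right, this step is a 1,3-dipolar cycloaddition of a nitrile imine to a carbonyl group.

On the left, N3 carries the formal positive charge and N1 the formal negative charge. N1 also bears a methyl group and C6 bears the ester group, so the two ends of the three-atom chain C6, N3, N1 differ in what they carry. The other reactant contributes its carbonyl group: C7 is the carbon, with one hydrogen and a branched chain that ends in the cyano group, and O4 is the oxygen. The pairing is given by the drawing: O4 goes to C6, and C7 goes to N1. The drawn product holds a ring of five atoms, C6, N3, N1, C7 and O4, with the ester group on C6, the methyl group on N1, and no formal charges. C7 is a stereocentre there, next to the stereocentre that the chain already carries.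

For the path that comes next, the level is B3LYP-D3(BJ)/def2-SVP in the gas phase, the energies are given in electronic energy and a barrier is counted from the complex of the two partners, unless something else is named. For the bonds in question, the bond orders are of Wiberg's kind, in the IAO basis. The distances to look at are those between C6 and O4 and between N1 and C7: at 3% of the stretch of the path in which the bonds change, the electronic energy at B3LYP-D3(BJ)/def2-SVP in the gas phase is 3.7 kcal/mol above the complex of the two partners, with C6-O4 at 2.57 Å (bond order 0.04), N1-C7 at 2.43 Å (0.11).

Where on the path does the transition state lie? The transition state is reached at 44% of the stretch of the path in which the bonds change. How high does the path go there? The calculation gives a barrier of 8.4 kcal/mol above the complex of the two partners, in electronic energy at B3LYP-D3(BJ)/def2-SVP in the gas phase. Beside it stands a barrier of 10.9 kcal/mol above the complex of the two partners, in electronic energy at ωB97M-V/def2-TZVP//B3LYP-D3(BJ)/def2-SVP in the gas phase. How far have the bond changes come at that point? Judged by how far the bond changes have come at the transition state, 26% on average (under 40% early, over 60% late), the transition state is early; the per cent of the stretch says where it lies on the way, which is another measure.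

The path runs in one stage. Do C6-O4 and N1-C7 change together or one after the other? Along the path N1-C7 and C6-O4 change together.

The same pairs of atoms, C6 with O4 and N1 with C7, are the ones to look at again: at 75% of the stretch of the path in which the bonds change, the electronic energy at B3LYP-D3(BJ)/def2-SVP in the gas phase is 5.6 kcal/mol below the complex of the two partners, with C6-O4 at 1.73 Å (bond order 0.68), N1-C7 at 1.81 Å (0.70). The point at 75% of that stretch is not the path's end: its energy stands 39.0 kcal/mol above the minimum at the product end of the path. The path as a whole has a reaction energy that comes to -44.6 kcal/mol between the minima at the two ends of the path, in electronic energy at B3LYP-D3(BJ)/def2-SVP in the gas phase.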